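In `CC[C:1]1=[CH:3][CH2:2][N:5]=[N:7][C@H:4]1c1ccccc1>>CC/[C:1]([CH:3]=[CH2:2])=[CH:4]\c1ccccc1.[N:5]#[N:7]`, two bonds have to break: C2-N5 and C4-N7. The ring as drawn holds six atoms, C1, C3, C2, N5, N7 and C4, with the ethyl group on C1 and the phenyl group on C4. N5 and N7 leave as dinitrogen, and N5-N7 rises to a triple bond. In the diene that remains, C2-C3 rises to a double bond, C1-C4 rises to a double bond and C3-C1 drops to a single bond. The step drawn here, read from left to right, is a retro-Diels-Alder loss of dinitrogen from a 3,6-dihydropyridazine to a diene.

What has to be known before any number is trusted? How high does the saddle point stand above the reactant, and where does the product side lie? And how much of either number belongs to the level that produced it? The saddle point and the minima on both sides were optimised once. Throughout, the level is B3LYP-D3(BJ)/def2-SVP in the gas phase and the energies are given in electronic energy, unless something else is named; a barrier is counted from the reactant at its lowest located minimum. The step has to pass a barrier of 9.2 kcal/mol in electronic energy above the reactant at its lowest located minimum at B3LYP-D3(BJ)/def2-SVP in the gas phase. And the product side? The calculation finds a reaction energy of -32.7 kcal/mol in electronic energy between the separate, relaxed molecules of the two sides at B3LYP-D3(BJ)/def2-SVP in the gas phase.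

Each further level is a single point on those geometries, and each has to be asked the same questions. What does B3LYP/def2-SVP make of the saddle point? On those geometries it puts the step at a barrier of 8.2 kcal/mol in electronic energy above the reactant at its lowest located minimum at B3LYP/def2-SVP//B3LYP-D3(BJ)/def2-SVP in the gas phase. For the product side comes a reaction energy of -38.5 kcal/mol in electronic energy between the separate, relaxed molecules of the two sides at B3LYP/def2-SVP//B3LYP-D3(BJ)/def2-SVP in the gas phase. Set against B3LYP-D3(BJ)/def2-SVP, B3LYP/def2-SVP//B3LYP-D3(BJ)/def2-SVP moves the barrier, counted from the reactant at its lowest located minimum, by 1.0 kcal/mol, which counts as about the same, both in electronic energy in the gas phase.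

Next the basis set changes: what does B3LYP-D3(BJ)/6-31G(d) report? The saddle point now carries a barrier of 8.5 kcal/mol in electronic energy above the reactant at its lowest located minimum at B3LYP-D3(BJ)/6-31G(d)//B3LYP-D3(BJ)/def2-SVP in the gas phase. The product side comes with a reaction energy of -31.4 kcal/mol in electronic energy between the separate, relaxed molecules of the two sides at B3LYP-D3(BJ)/6-31G(d)//B3LYP-D3(BJ)/def2-SVP in the gas phase. Set against B3LYP-D3(BJ)/def2-SVP, B3LYP-D3(BJ)/6-31G(d)//B3LYP-D3(BJ)/def2-SVP moves the barrier, counted from the reactant at its lowest located minimum, by 0.7 kcal/mol, which counts as about the same, both in electronic energy in the gas phase.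

Then another name: does PBE0-D3(BJ)/def2-SVP leave the barrier where it was? On the same geometries the step comes out at a barrier of 12.9 kcal/mol in electronic energy above the reactant at its lowest located minimum at PBE0-D3(BJ)/def2-SVP//B3LYP-D3(BJ)/def2-SVP in the gas phase. The product side stands at a reaction energy of -24.8 kcal/mol in electronic energy between the separate, relaxed molecules of the two sides at PBE0-D3(BJ)/def2-SVP//B3LYP-D3(BJ)/def2-SVP in the gas phase. Set against B3LYP-D3(BJ)/def2-SVP, PBE0-D3(BJ)/def2-SVP//B3LYP-D3(BJ)/def2-SVP raises the barrier, counted from the reactant at its lowest located minimum, by 3.7 kcal/mol, both in electronic energy in the gas phase.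

One level remains to be questioned, ωB97X-D/def2-SVP. On those geometries it brings a barrier of 14.8 kcal/mol in electronic energy above the reactant at its lowest located minimum at ωB97X-D/def2-SVP//B3LYP-D3(BJ)/def2-SVP in the gas phase. On the product side stands a reaction energy of -29.2 kcal/mol in electronic energy between the separate, relaxed molecules of the two sides at ωB97X-D/def2-SVP//B3LYP-D3(BJ)/def2-SVP in the gas phase. Set against B3LYP-D3(BJ)/def2-SVP, ωB97X-D/def2-SVP//B3LYP-D3(BJ)/def2-SVP raises the barrier, counted from the reactant at its lowest located minimum, by 5.6 kcal/mol, both in electronic energy in the gas phase. Outside that comparison, ωB97M-V/def2-TZVP, which benchmarks usually find more accurate, gives this step a reaction energy of -36.5 kcal/mol on the same geometries.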